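Which bonds have to be made and which broken here? You can read them off the atom labels, going from left to right: `O=[N+]([O-])/[C:3](=[CH:6]/[CH:7]=[CH2:8])[CH:2]=[CH2:5]>>O=[N+]([O-])[C:3]1=[CH:2][CH2:5][CH2:8][CH:7]=[CH:6]1`. The step drawn here, read from left to right, is a 6 pi electrocyclic ring closure.

What do you have on the left? An open-chain triene, six carbons in a row: C5, C2, C3, C6, C7, C8. As drawn, it has three double bonds, C2-C5, C6-C3 and C8-C7, and two single bonds between them, C3-C2 and C7-C6. C5 and C8 are the two methylene ends of the chain, each with two hydrogens. C2, C6 and C7 carry one hydrogen each. C3 carries no hydrogen; it bears the nitro group, drawn with a positive nitrogen and a negative oxygen.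

Which atoms meet? The two chain ends, C5 and C8: C8-C5 forms, and it is the one new bond of the step. Does any bond break outright? None does. What becomes of the three double bonds? C2-C5 drops to a single bond, C6-C3 drops to a single bond, and C8-C7 drops to a single bond. And the two single bonds between them? C3-C2 rises to a double bond, and C7-C6 rises to a double bond. Does a hydrogen change place? You can check the counts atom by atom: none does.

On the right you have `O=[N+]([O-])[C:3]1=[CH:2][CH2:5][CH2:8][CH:7]=[CH:6]1`, a ring of six carbons closed by C8-C5, with C5 and C8 now neighbouring methylene groups and the nitro group on C3.

Counted from the reactant at its lowest located minimum: electronic energies, gas phase, geometries from B3LYP-D3(BJ)/def2-SVP throughout. This step's barrier reads 25.5 kcal/mol at M06-2X/def2-TZVP and 25.4 kcal/mol at ωB97M-V/def2-TZVP, a move by -0.1 kcal/mol. Its class, 171 steps computed alike, has a median of -0.4 kcal/mol for that change, with eight of ten from -1.0 kcal/mol to +0.2 kcal/mol: this step lies inside that span. The class's median move, -0.4 kcal/mol, is small: what counts on a next step of this class computed alike is the allowance: the barrier at M06-2X/def2-TZVP with the median added came within 0.6 kcal/mol of the barrier at ωB97M-V/def2-TZVP in eight of ten or more of these steps. Tried on this step: 25.1 kcal/mol expected, 25.4 kcal/mol found at ωB97M-V/def2-TZVP: off by 0.3 kcal/mol, inside the allowance.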